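A sulfonyl group sits directly on the cyano carbon of one molecule, and the other molecule presents an unsubstituted methylene end at its carbon: `[CH2:6]=[N+:3]=[N-:1].O=S(=O)(c1ccc(Cl)cc1)[C:8]#[N:9]>>O=S(=O)(c1ccc(Cl)cc1)[C:8]1=[N:9][N:1]=[N:3][CH2:6]1`. The step drawn here, read from left to right, is a 1,3-dipolar cycloaddition of a diazo compound to a cyano group.

On the left stand two molecules. The diazo compound `[CH2:6]=[N+:3]=[N-:1]` is a chain of three heavy atoms: the methylene carbon C6, the central nitrogen N3 with a formal positive charge, and the terminal nitrogen N1 with a formal negative charge. C6 carries two hydrogens and no other substituent. The second molecule, `[N:9]#[C:8]S(=O)(=O)c1ccc(Cl)cc1`, is a sulfonyl cyanide: C8 is triple-bonded to N9 and singly bonded to sulfur, and that sulfur bears two oxygens and a benzene ring with a chlorine para to it. N9 is the terminal atom of the cyano group and carries no substituent. On the right stands one molecule, `O=S(=O)([C:8]1=[N:9][N:1]=[N:3][CH2:6]1)c1ccc(Cl)cc1`, with a ring of five atoms in the order C8, N9, N1, N3, C6. Two bonds form: C6-C8 joins the methylene carbon to the cyano carbon, and N1-N9 joins the terminal nitrogen of the diazo unit to the cyano nitrogen. C6-N3 drops to a single bond. C8-N9, triple on the left, is drawn double on the right. No pair of atoms bonded on the left is parted on the right, and the two formal charges of the diazo unit are absent from the product as drawn. C6 is a saturated ring carbon on the right.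

Both reaction energies are differences between the separate, relaxed molecules of the two sides, product side less reactant side; throughout this class two molecules become one; a single level serves throughout, B3LYP-D3(BJ)/def2-SVP in the gas phase, for geometries and harmonic frequencies too; free energies are for ideal gases at 298.15 K, each species at 1 atm. This step's reaction energy: -22.1 kcal/mol in electronic energy, -6.0 kcal/mol in free energy; the correction is +16.1 kcal/mol. Two molecules end as one, so free motion has turned into vibration: the entropy term alone comes to +13.3 kcal/mol; beside the entropy term stands +2.8 kcal/mol of zero-point energy and thermal enthalpy. Taking every class together, over 22,021 computed steps in which two molecules become one, none larger than 28 non-hydrogen atoms, the corrections centre on a median of +18.1 kcal/mol, with four in five between +16.1 kcal/mol and +19.7 kcal/mol; without a class to go by, the estimate is the electronic reaction energy plus 18.1 kcal/mol, give or take 2.0 kcal/mol. The margin is too narrow for some kinds of joining, though, whose correction is only about 15 kcal/mol. The 63 steps counted for this class have their median correction at +17.2 kcal/mol, and four in five of the corrections lie between +15.9 kcal/mol and +17.8 kcal/mol; this step lies inside that range. On a further step of the class the estimate of the reaction energy in free energy is its electronic reaction energy plus 17.2 kcal/mol, give or take 1.3 kcal/mol (how far that range reaches from its median); a margin here is on the correction alone, not on the reaction energy's own accuracy. This step by the coarser rule: -4.0 kcal/mol, against -6.0 kcal/mol from the calculation, a gap of 2.0 kcal/mol, inside that rule's margin of 2.0 kcal/mol. By the class's median, -22.1 kcal/mol plus 17.2 kcal/mol, the estimate for this step is -4.9 kcal/mol: a gap of 1.1 kcal/mol to the computed -6.0 kcal/mol, inside the class's margin of 1.3 kcal/mol; the nearer estimate is the class's.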